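What happens to the bonds of this small ring when it opens, and what does its barrier tell me about a further reaction of the same class?

Start with the groups on the reacting atoms, which you can read straight off the reaction as drawn: `C[C@:7]1(c2ncco2)[CH:6]=[CH:2][O:4]1>>C/[C:7](c1ncco1)=[CH:6]/[CH:2]=[O:4]`. As drawn, from left to right, this step is a four-electron ring opening of a 2H-oxete.

On the left stands a four-membered ring of three carbons and one oxygen. Going around it, you meet O4, C2, C6 and C7, and C7 is joined back to O4. C7 carries no hydrogen. Its four neighbours are O4, C6, a methyl group and an oxazole ring, and the drawing marks C7 as a stereocentre. The oxazole ring is attached through the carbon that lies between its nitrogen and its oxygen. C6 and C2 each carry one hydrogen, and these two atoms share the carbon-carbon double bond of the ring. C2 is also bonded to O4, and C6 is also bonded to C7.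

Now compare the two sides of the arrow, bond by bond. Four bonds change between the labelled atoms. O4-C7 breaks, so the four-membered ring is opened. C2-C6 drops to a single bond. C6-C7 rises to a double bond, and O4-C2 rises to a double bond as well. The methyl group and the oxazole ring stay on C7, and the five atoms of the oxazole ring take part in none of these changes. The product is an open-chain aldehyde: C2 now bears O4 as its carbonyl oxygen, and C7, with three neighbours, has ceased to be a stereocentre.

B3LYP-D3(BJ)/def2-SVP, gas phase, for energies, geometries and harmonic frequencies alike; in this class one molecule passes through the saddle point, and both barriers count from the reactant at its lowest located minimum. Added here is the change in zero-point energy, the energy that a molecule's vibrations keep even at absolute zero. This reaction's barrier: 19.6 kcal/mol in electronic energy, 17.9 kcal/mol with zero-point energy; the correction is -1.7 kcal/mol. In the 212 reactions counted for this class the median correction is -1.8 kcal/mol, four in five from -2.0 kcal/mol to -1.3 kcal/mol. Among these reactions a correction of -1.8 kcal/mol brought the electronic barrier to the one with zero-point energy, within a margin of 0.5 kcal/mol, in at least four cases in five. What the median correction gives here, 17.8 kcal/mol, misses the computed 17.9 kcal/mol by 0.1 kcal/mol: inside the margin.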